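Start with what the drawing of the step, `C[CH:8](C)[C:4](N)(N(N)N)[OH:5]>>C[CH2:8]C.NN(N)[C:4](N)=[O:5]`, shows before anything is taken on trust. C4 carries four groups: an amino group, a hydroxyl group through O5, a nitrogen that bears two further amino groups, and C8. C8 in turn carries two methyl groups and one hydrogen. H5 sits on O5, so the hydrogen that must reach C8 starts two bonds away from C4, on the other side of that carbon.

What has to change can be read off as well. H5-O5 breaks, C8-H5 forms, C8-C4 breaks, and C4-O5 rises to a double bond. At the saddle point the reacting atoms form a ring of four atoms: C4, O5, H5 and C8.

The saddle point and the minima on both sides were optimised at B3LYP-D3(BJ)/def2-SVP, and every other level here is a single point on those geometries. A sceptic therefore has several questions to put. How high is the barrier at the geometry's own level? What does each other level give for it? How far does each of those numbers stand from the first?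

What follows is electronic energy at B3LYP-D3(BJ)/def2-SVP in the gas phase wherever nothing else is named, with each barrier counted from the minimum at the reactant end of the path. The climb from `CC(C)C(N)(O)N(N)N` comes out in the calculation as a 48.9 kcal/mol barrier in electronic energy above the minimum at the reactant end of the path at B3LYP-D3(BJ)/def2-SVP in the gas phase. For the whole step there is a reaction energy in electronic energy between the minima at the two ends of the path at B3LYP-D3(BJ)/def2-SVP in the gas phase that comes to -30.8 kcal/mol.

What is left once the dispersion term is taken out of that level? The barrier then stands as a 48.1 kcal/mol barrier in electronic energy above the minimum at the reactant end of the path at B3LYP/def2-SVP//B3LYP-D3(BJ)/def2-SVP in the gas phase. The step as a whole shows a reaction energy in electronic energy between the minima at the two ends of the path at B3LYP/def2-SVP//B3LYP-D3(BJ)/def2-SVP in the gas phase that comes to -33.8 kcal/mol. And what does the dispersion term itself contribute to the barrier? At B3LYP-D3(BJ)/def2-SVP, in electronic energy, the D3(BJ) dispersion term moves the barrier, counted from the minimum at the reactant end of the path, by 0.8 kcal/mol, which counts as about the same.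

Two further levels remain to be checked, and each needs its barrier, its reaction energy and its shift stated separately. The next single points yield a 57.0 kcal/mol barrier in electronic energy above the minimum at the reactant end of the path at M06-2X/def2-TZVP//B3LYP-D3(BJ)/def2-SVP in the gas phase. Beside that barrier stands a reaction energy in electronic energy between the minima at the two ends of the path at M06-2X/def2-TZVP//B3LYP-D3(BJ)/def2-SVP in the gas phase that comes to -24.5 kcal/mol. How large is the shift against the geometry's own level? Going from B3LYP-D3(BJ)/def2-SVP to M06-2X/def2-TZVP//B3LYP-D3(BJ)/def2-SVP, in electronic energy in the gas phase, raises the barrier, counted from the minimum at the reactant end of the path, by 8.1 kcal/mol.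

The last level has to answer the same three questions. Its single points yield a 55.6 kcal/mol barrier in electronic energy above the minimum at the reactant end of the path at ωB97M-V/def2-TZVP//B3LYP-D3(BJ)/def2-SVP in the gas phase. For the step as a whole they give a reaction energy in electronic energy between the minima at the two ends of the path at ωB97M-V/def2-TZVP//B3LYP-D3(BJ)/def2-SVP in the gas phase that comes to -25.2 kcal/mol. Against the geometry's own level, the remaining shift reads as follows in the molecule's barrier: going from B3LYP-D3(BJ)/def2-SVP to ωB97M-V/def2-TZVP//B3LYP-D3(BJ)/def2-SVP, in electronic energy in the gas phase, raises the barrier, counted from the minimum at the reactant end of the path, by 6.7 kcal/mol.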